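Start with what sits on the reacting atoms of `C/[CH:7]=[C:4](O)/[N:8]=[C:2](\N)O`. C7 is an alkene carbon that carries a methyl group and one hydrogen. Its neighbour C4 bears a hydroxyl group and is tied by a single bond to N8. N8 in turn is doubly bonded to C2, and C2 holds both an amino group and a hydroxyl group. The chain therefore runs C7, C4, N8, C2, with two double bonds separated by one single bond.

In the product `C[CH:7]1[C:4](O)=[N:8][C:2]1(N)O` the two ends of that chain are joined. The new bond C2-C7 forms, so a ring closes. Along the way C4-C7 drops to a single bond, C4-N8 rises to a double bond, and C2-N8 drops to a single bond. C2 ends up with four single bonds, still carrying its amino and hydroxyl groups. At the saddle point the reacting atoms form a ring of four atoms.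

The saddle point and the minima on both sides of it were optimised at B3LYP-D3(BJ)/def2-SVP in the gas phase. Two other levels were then applied as single points on those structures. How high is the climb to the ring closure, and how much does the number move from one level to the next? What does the ring cost once it is made?

A word on conventions comes before any energy: unless something else is named, an energy here is an electronic energy at B3LYP-D3(BJ)/def2-SVP in the gas phase, and a barrier is counted from the minimum at the reactant end of the path.

For the climb, keeping the structures of the saddle point and of the minima on both sides as B3LYP-D3(BJ)/def2-SVP gave them, the barrier in electronic energy above the minimum at the reactant end of the path in the gas phase is 45.0 kcal/mol at B3LYP-D3(BJ)/def2-SVP, 45.8 kcal/mol at M06-2X/def2-TZVP and 43.3 kcal/mol at ωB97M-V/def2-TZVP.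

Next the cost of the closed ring. The geometry's own level gives a reaction energy in electronic energy between the minima at the two ends of the path at B3LYP-D3(BJ)/def2-SVP in the gas phase that comes to 19.1 kcal/mol. The calculation then gives a reaction energy in electronic energy between the minima at the two ends of the path at M06-2X/def2-TZVP//B3LYP-D3(BJ)/def2-SVP in the gas phase that comes to 15.2 kcal/mol. The third level gives a reaction energy in electronic energy between the minima at the two ends of the path at ωB97M-V/def2-TZVP//B3LYP-D3(BJ)/def2-SVP in the gas phase that comes to 12.5 kcal/mol.

Now the shifts in the climb, in the same order of levels. According to the calculation, going from B3LYP-D3(BJ)/def2-SVP to M06-2X/def2-TZVP//B3LYP-D3(BJ)/def2-SVP, in electronic energy in the gas phase, moves the barrier, counted from the minimum at the reactant end of the path, by 0.8 kcal/mol, which counts as about the same. By the same calculation, going from B3LYP-D3(BJ)/def2-SVP to ωB97M-V/def2-TZVP//B3LYP-D3(BJ)/def2-SVP, in electronic energy in the gas phase, lowers the barrier, counted from the minimum at the reactant end of the path, by 1.7 kcal/mol.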